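`C/[CH:10]=[CH:3]/Cl.N#Cc1ccc([C:9](=[O:5])[O:7][OH:4])cc1`

Trust nothing but the drawing to begin with. C3 carries a chlorine and C10 a methyl group, and the two carbons share a double bond. In the partner, O4 carries H4 and is bonded to O7, while O7 is bonded to C9, which also holds the carbonyl oxygen O5 and a ring bearing a cyano group. The reaction as drawn is `C/[CH:10]=[CH:3]/Cl.N#Cc1ccc([C:9](=[O:5])[O:7][OH:4])cc1>>C[C@@H:10]1[C@@H:3](Cl)[O:4]1.N#Cc1ccc([C:9]([OH:5])=[O:7])cc1`. As drawn, from left to right, this step is an epoxidation of an alkene by a peracid (the Prilezhaev reaction). C10-O4, C3-O4 and H4-O5 form, and O4-H4 and O4-O7 break.

What should those groups do? The forecaster reasoned that the chlorine on C3 would make the double bond electron-poor and slow the oxygen transfer, and that the methyl on C10 would partly compensate. It reasoned that the cyano group would make this peracid a better oxidant. From that balance the forecaster inferred a value for the barrier. The forecaster reasoned that O4 would lean toward the methyl-bearing C10 and that C10-O4 would change before O4-H4. The transition state was expected to lie roughly midway along the forming carbon-oxygen bonds and the breaking O4-O7, which would make it central. The forecaster concluded that the path would run in two stages through a single transition state because the proton shift should finish after the heavy atoms had moved.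

Now the test of all that. The setting, unless another is named: electronic energy, B3LYP-D3(BJ)/def2-SVP, the gas phase, with a barrier measured from the complex of the two partners. Bond orders are Wiberg bond orders in the IAO basis.

Where does O4 stand relative to C10 and C3 on the climb? 25% of the way along the stretch of the path in which the bonds change, the electronic energy at B3LYP-D3(BJ)/def2-SVP in the gas phase lies 17.2 kcal/mol above the complex of the two partners; C10-O4 measures 2.10 Å (bond order 0.22), C3-O4 measures 2.31 Å (0.16), H4-O5 measures 1.67 Å (0.13), O4-H4 measures 1.00 Å (0.73), O4-O7 measures 1.72 Å (0.66).

And where does the transition state sit? The transition state lies at 36% of the stretch of the path in which the bonds change. As to its character, the blind forecast that the transition state would be central does not hold: early or late is judged here by the bond orders: on average the several forming and breaking bonds have come 27% of their way at the transition state (early under 40%, late over 60%), which makes it early; the place on the way, in per cent of the stretch, is a second measure.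

How high is it? The climb comes out as a 27.5 kcal/mol barrier above the complex of the two partners, in electronic energy at ωB97M-V/def2-TZVP//B3LYP-D3(BJ)/def2-SVP in the gas phase. On the path itself stands an 18.4 kcal/mol barrier above the complex of the two partners, in electronic energy at B3LYP-D3(BJ)/def2-SVP in the gas phase. The blind forecast of 16.0 kcal/mol for the barrier in electronic energy above the complex of the two partners at B3LYP-D3(BJ)/def2-SVP in the gas phase proved 2.4 kcal/mol too low.

What of the sequence at O4? The blind forecast that C10-O4 would change before O4-H4 along the path holds: along the path C10-O4 changes before O4-H4.

And C3-O4, does it keep pace with C10-O4? Along the path C10-O4 changes before C3-O4.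

When does O4-O7 give way? O4-O7 is half changed at 38% of the stretch of the path in which the bonds change.

Do the two bonds at H4 part company? Along the path H4-O5 and O4-H4 change together.

Is there any break in the sequence of changes? The blind forecast that the path would run in two stages does not hold: along the path the bonds change in one stage.

What remains of O4-O7 at the last point worth inspecting? 98% of the way along the stretch of the path in which the bonds change, the electronic energy at B3LYP-D3(BJ)/def2-SVP in the gas phase lies 29.4 kcal/mol below the complex of the two partners; C10-O4 measures 1.44 Å (bond order 0.91), C3-O4 measures 1.68 Å (0.80), H4-O5 measures 1.01 Å (0.69), O4-H4 measures 1.60 Å (0.16), O4-O7 measures 2.33 Å (0.02). At 98% of that stretch the path is not yet at its end: the energy there lies 27.7 kcal/mol above the minimum at the product end of the path. The calculation gives a -57.1 kcal/mol reaction energy between the minima at the two ends of the path, in electronic energy at B3LYP-D3(BJ)/def2-SVP in the gas phase.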